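Take two molecules, the diene `CO/[CH:3]=[CH:7]/[CH:4]=[CH2:5]` and the aldehyde `C/[CH:2]=[CH:6]/C=O`. All four paths you will meet today start from this same pair. What differs between them? Two things, and you can read both off the structures.

Begin with the atoms. The methoxy group stands on C3, and the methylene end of the diene is C5. On the other molecule the methyl group stands on C2 and the aldehyde group on C6. How can the two ends of the diene meet C2 and C6? In two ways. In the ortho paths C5-C2 and C3-C6 form, as in the exo ortho reaction `CO/[CH:3]=[CH:7]/[CH:4]=[CH2:5].C/[CH:2]=[CH:6]/C=O>>CO[C@@H:3]1[CH:7]=[CH:4][CH2:5][C@H:2](C)[C@H:6]1C=O`. In the meta paths C5-C6 and C3-C2 form, as in the endo meta reaction `CO/[CH:3]=[CH:7]/[CH:4]=[CH2:5].C/[CH:2]=[CH:6]/C=O>>CO[C@H:3]1[CH:7]=[CH:4][CH2:5][C@@H:6](C=O)[C@@H:2]1C`. Either way, two new bonds close a ring of six atoms. And the rest of the skeleton? In all four products C4-C7 rises to a double bond, while C5-C4, C7-C3 and C2-C6 each drop to a single bond.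

Each way of joining then goes by two names, endo and exo. That gives you four paths: exo ortho, endo meta, endo ortho and exo meta. The exo ortho product `CO[C@@H:3]1[CH:7]=[CH:4][CH2:5][C@H:2](C)[C@H:6]1C=O` and the endo ortho product `CO[C@H:3]1[CH:7]=[CH:4][CH2:5][C@H:2](C)[C@H:6]1C=O` differ in configuration at C3. The endo meta product `CO[C@H:3]1[CH:7]=[CH:4][CH2:5][C@@H:6](C=O)[C@@H:2]1C` and the exo meta product `CO[C@@H:3]1[CH:7]=[CH:4][CH2:5][C@@H:6](C=O)[C@@H:2]1C` differ at C3 as well.

Three questions, then. What do the four transition states look like? How high is each barrier? And what sets the paths apart?

One convention before the geometries: by bond order is meant the Wiberg bond order in the IAO basis, by charge the IAO charge, at B3LYP-D3(BJ)/def2-SVP. In all four paths the reacting atoms form a ring of six atoms at the transition state, and the aldehyde's carbonyl group is s-cis to the reacting C2-C6 double bond.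

Start with the exo ortho path. Its optimised structure has C5-C2 at 2.01 Å and C3-C6 at 2.75 Å at the transition state of the exo ortho path. Which of the two new bonds has come further? At the transition state of the exo ortho path, C3-C6 is less advanced than C5-C2.

Now the endo meta path, where the partners meet the other way round. C3-C2 at the transition state of the endo meta path, 2.13 Å, is shorter than C5-C6, 2.26 Å.

Move on to the endo ortho path, and you find C5-C2 at 2.00 Å and C3-C6 at 2.67 Å at the transition state of the endo ortho path. Same question: which bond has come further? At the transition state of the endo ortho path, C5-C2 is further along than C3-C6.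

And the exo meta path? C5-C6 at the transition state of the exo meta path, 2.34 Å, is longer than C3-C2, 2.10 Å.

You have the geometries, so how high are the barriers? What follows is electronic energy at ωB97M-V/def2-TZVP on geometries from B3LYP-D3(BJ)/def2-SVP in the gas phase wherever nothing else is named, with each barrier counted from the separated molecules. In rising order of the barrier in electronic energy above the separated molecules at ωB97M-V/def2-TZVP//B3LYP-D3(BJ)/def2-SVP in the gas phase: the endo ortho path, 17.4 kcal/mol, and the exo ortho path, 18.1 kcal/mol, about the same; the exo meta path, 20.1 kcal/mol, and the endo meta path, 20.6 kcal/mol, about the same.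

Look closely at the ortho pair. The barrier in electronic energy above the separated molecules at ωB97M-V/def2-TZVP//B3LYP-D3(BJ)/def2-SVP in the gas phase of the exo ortho path and that of the endo ortho path lie 0.7 kcal/mol apart, which counts as about the same. And the verdict on those two? The endo ortho path and the exo ortho path lie too close to name a winner.

What about the meta paths, set beside the endo ortho path? The barrier in electronic energy above the separated molecules at ωB97M-V/def2-TZVP//B3LYP-D3(BJ)/def2-SVP in the gas phase of the exo meta path lies 2.7 kcal/mol above that of the endo ortho path. The barrier in electronic energy above the separated molecules at ωB97M-V/def2-TZVP//B3LYP-D3(BJ)/def2-SVP in the gas phase of the endo meta path lies 3.2 kcal/mol above that of the endo ortho path.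

Where do the transition states stand along the reaction? The transition state is early in all four paths.

What about the charges? Take C6, the carbon that bears the aldehyde group. The ortho pair has a charge of -0.25 e on C6 at the transition state of the exo ortho path and a charge of -0.24 e on C6 at the transition state of the endo ortho path. The meta pair has a charge of -0.18 e on C6 at the transition state of the endo meta path and a charge of -0.20 e on C6 at the transition state of the exo meta path. Now take C2, the carbon with the methyl group. The ortho pair shows a charge of -0.06 e on C2 at the transition state of the exo ortho path and a charge of -0.07 e on C2 at the transition state of the endo ortho path. The meta pair shows a charge of -0.11 e on C2 at the transition state of the endo meta path and a charge of -0.09 e on C2 at the transition state of the exo meta path.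

One quantity remains, the reaction energy of each path. You can read off a reaction energy on the exo ortho path of -36.1 kcal/mol in electronic energy between the separate, relaxed molecules of the two sides at ωB97M-V/def2-TZVP//B3LYP-D3(BJ)/def2-SVP in the gas phase. Beside it stands a reaction energy on the endo meta path of -38.5 kcal/mol in electronic energy between the separate, relaxed molecules of the two sides at ωB97M-V/def2-TZVP//B3LYP-D3(BJ)/def2-SVP in the gas phase. Then comes a reaction energy on the endo ortho path of -36.5 kcal/mol in electronic energy between the separate, relaxed molecules of the two sides at ωB97M-V/def2-TZVP//B3LYP-D3(BJ)/def2-SVP in the gas phase. The fourth is a reaction energy on the exo meta path of -37.3 kcal/mol in electronic energy between the separate, relaxed molecules of the two sides at ωB97M-V/def2-TZVP//B3LYP-D3(BJ)/def2-SVP in the gas phase.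

Does the reaction energy go along with the barrier here?

Among the four paths, in every pair that differs in both, the lower barrier in electronic energy above the separated molecules at ωB97M-V/def2-TZVP//B3LYP-D3(BJ)/def2-SVP in the gas phase goes with the higher reaction energy between the separate, relaxed molecules of the two sides; in one further pair the barrier differs though the reaction energy does not.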